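`Cl[C:8]#[N+:2][N-:9]c1ccccc1.COC(OC)[C:7]#[CH:5]>>COC(OC)[c:7]1[n:9](-c2ccccc2)[n:2][c:8](Cl)[cH:5]1`

`Cl[C:8]#[N+:2][N-:9]c1ccccc1.c1cc([C:7]#[CH:5])ccn1>>Cl[c:8]1[n:2][n:9](-c2ccccc2)[c:7](-c2ccncc2)[cH:5]1`

The pair shown is made of two reactions of a single class: from left to right as drawn, a 1,3-dipolar cycloaddition of a nitrile imine to an alkyne each time.

Both reactions start from the same chlorinated nitrile imine, `Cl[C:8]#[N+:2][N-:9]c1ccccc1`: C8 carries the chlorine atom and a triple bond to N2, N2 is drawn with a positive formal charge, and N9, drawn with a negative formal charge, carries the phenyl ring. Beside it on the left-hand side stands a terminal alkyne, with its hydrogen on C5 and a triple bond between C5 and C7: `COC(OC)[C:7]#[CH:5]` in the dimethoxymethyl member, `c1cc([C:7]#[CH:5])ccn1` in the 4-pyridyl member. The right-hand side holds one molecule, `COC(OC)[c:7]1[n:9](-c2ccccc2)[n:2][c:8](Cl)[cH:5]1` in the dimethoxymethyl member and `Cl[c:8]1[n:2][n:9](-c2ccccc2)[c:7](-c2ccncc2)[cH:5]1` in the 4-pyridyl member. Two bonds form in each reaction: C8-C5 and N9-C7. They close a ring of five atoms, running C8, N2, N9, C7, C5. C8-N2 and C5-C7, triple on the left-hand side, stand as ring bonds on the right-hand side, and the formal charges on N2 and N9 are absent there. The one group changed is the group on C7. In the dimethoxymethyl member it is a carbon bearing one hydrogen and two methoxy groups; in the 4-pyridyl member it is a pyridine ring joined through the carbon opposite its ring nitrogen. On both sides the group stands directly on C7, an atom whose bonds change; on the right-hand side C7 is the ring atom next to N9 and C5. The methoxy oxygen atoms and the pyridine nitrogen stand further off.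

Lower means more negative or less positive, and a lower member is named only where the two differ by more than 1.0 kcal/mol; neither the kind of energy nor the medium changes: each number is an electronic reaction energy in the gas phase; right-hand side less left-hand side, taken between the separate, relaxed molecules of the two sides: that is either member's reaction energy; the structures of reactants and products were optimised once, at B3LYP-D3(BJ)/def2-SVP, and both levels use them. At B3LYP-D3(BJ)/def2-SVP the dimethoxymethyl member shows a reaction energy of -115.6 kcal/mol, the 4-pyridyl member one of -111.9 kcal/mol; the difference comes to 3.7 kcal/mol, and the lower value belongs to the dimethoxymethyl member. For the reaction energy at ωB97M-V/def2-TZVP the calculation returns -118.6 kcal/mol for the dimethoxymethyl member and -116.2 kcal/mol for the 4-pyridyl member; the dimethoxymethyl member's reaction energy is the lower of the two, by 2.4 kcal/mol. On paper, the 4-pyridyl member's reaction forwards and the dimethoxymethyl member's backwards add up to an exchange, whose energy is the 4-pyridyl member's reaction energy less the dimethoxymethyl member's. The shifts from B3LYP-D3(BJ)/def2-SVP to ωB97M-V/def2-TZVP are -3.0 kcal/mol (the dimethoxymethyl member) and -4.3 kcal/mol (the 4-pyridyl member): the difference goes from +3.7 kcal/mol to +2.4 kcal/mol, a change of 1.3 kcal/mol. Within the class (114 counted pairs from 136 reactions), signs aside, the median is 2.5 kcal/mol for a reaction energy's shift and 0.4 kcal/mol for a difference's change, and 1.1 kcal/mol bounds the change in eight pairs out of ten; 87 pairs can be ranked at B3LYP-D3(BJ)/def2-SVP, and at ωB97M-V/def2-TZVP the ranking is unchanged in 83, reversed in none and lost, as too close, in 4; this pair is part of that count. If a further pair from the class is to be judged, no correction is applied: the difference at B3LYP-D3(BJ)/def2-SVP is taken over at ωB97M-V/def2-TZVP, and eight times out of ten that misses by 1.1 kcal/mol or less; in 83 of the 87 ranked pairs the lower member stays the same; single reaction energies are shifted at least twice as much, 2.5 kcal/mol against 0.4 kcal/mol in the median; what is measured is the change of level, not the error of either level. Carried over unchanged, this pair's difference would be off by 1.3 kcal/mol, outside the 1.1 kcal/mol allowed; and the dimethoxymethyl member keeps the lower reaction energy from B3LYP-D3(BJ)/def2-SVP to ωB97M-V/def2-TZVP.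

How often such an estimate holds was counted on some computed cases of the class; for further cases it may hold less often.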